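`CC(C)(c1cccc(Cl)c1)[C:3]#[CH:6].C[S:2][OH:5]>>CC(C)(c1cccc(Cl)c1)/[CH:3]=[CH:6]/[S@:2](C)=[O:5]`

`COC(=O)OC(C)(C)[C:3]#[CH:6].C[S:2][OH:5]>>COC(=O)OC(C)(C)/[CH:3]=[CH:6]/[S@:2](C)=[O:5]`

Each of the two reactions drawn here, read from left to right, is a syn addition of a sulfenic acid to an alkyne over five centres, giving the vinyl sulfoxide.

One thing differs between the 3-chlorophenyl member and the methoxycarbonyloxy member: the group on the alkyne's dimethyl carbon. In the 3-chlorophenyl member, that group is a benzene ring bonded through one ring carbon, with chlorine at the meta position. In the methoxycarbonyloxy member, it is an oxygen bonded to a carbonyl carbon, and that carbonyl carbon also carries a methoxy group. Note for later: the changed group sits on neither reacting carbon. The dimethyl carbon is bonded to C3, the internal alkyne carbon, and the group hangs on the dimethyl carbon, one atom away from C3. No bond of the group forms or breaks. C6 is the terminal alkyne carbon and carries its own hydrogen. The partner in both reactions is the same sulfenic acid: a methyl on sulfur S2, with S2 bonded to O5 and O5 carrying H5. Two bonds form and one breaks, alike in both members: C3-H5 forms, C6-S2 forms, O5-H5 breaks. C3-C6 is drawn triple in the alkyne and double in the product. The sulfur-oxygen bond is drawn single in the acid and double in the product. Each product has S2, with its methyl and O5, on C6. C3 holds the former H5 and the dimethyl carbon, and S2 and the dimethyl carbon are drawn on opposite sides of the double bond.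

The zero of both barriers is the separated molecules; one set of geometries, from B3LYP-D3(BJ)/def2-SVP, serves both levels; gaps of 1.0 kcal/mol or less are left uncalled; all barriers here are electronic energies in the gas phase.

At M06-2X/def2-TZVP the calculation gives 15.7 kcal/mol for the 3-chlorophenyl member and 11.1 kcal/mol for the methoxycarbonyloxy member; the methoxycarbonyloxy member's is the lower by 4.6 kcal/mol.

The barriers at ωB97M-V/def2-TZVP are 14.7 kcal/mol for the 3-chlorophenyl member and 10.2 kcal/mol for the methoxycarbonyloxy member: the two lie 4.5 kcal/mol apart, and the methoxycarbonyloxy member has the lower barrier.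

Set against M06-2X/def2-TZVP, ωB97M-V/def2-TZVP moves the 3-chlorophenyl member's barrier by -1.0 kcal/mol and the methoxycarbonyloxy member's by -0.9 kcal/mol; with its sign, as the methoxycarbonyloxy member's barrier less the 3-chlorophenyl member's, the gap reads -4.6 kcal/mol and then -4.5 kcal/mol: a move of 0.1 kcal/mol.

Taking the counted pairs of the class together, 217 pairs of 172 reactions, 0.7 kcal/mol is the median size of a barrier's move and 0.2 kcal/mol that of a gap's; eight of ten gaps move by 0.4 kcal/mol or less; the order that is called at M06-2X/def2-TZVP, in 104 pairs, stands at ωB97M-V/def2-TZVP in 95, is turned round in none and is too close to call in 9; this pair is among those counted.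

When a further pair of the class is taken up, the estimate of the gap at ωB97M-V/def2-TZVP is the gap at M06-2X/def2-TZVP, to within 0.4 kcal/mol in eight cases of ten; a barrier by itself moves by 0.7 kcal/mol in the median, at least twice as far as a gap (0.2 kcal/mol); these numbers are on the change of level alone, not on how true either level is.

The gap of this pair moves by 0.1 kcal/mol, which lies within the 0.4 kcal/mol of eight in ten; the methoxycarbonyloxy member has the lower barrier at M06-2X/def2-TZVP and at ωB97M-V/def2-TZVP alike: the order holds.

How often such an estimate holds was counted on some computed cases of the class; for further cases it may hold less often.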